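`CC(=O)[c:9]1nc[cH:7][n:1][n:6]1.c1ccc(C[C:8]#[CH:3])nc1`

Start with C9-C3 and C7-C8, the two bonds that have to form, and with C9-N6 and N1-C7, the two that have to break, in `CC(=O)[c:9]1nc[cH:7][n:1][n:6]1.c1ccc(C[C:8]#[CH:3])nc1>>CC(=O)[c:9]1nc[cH:7][c:8](Cc2ccccn2)[cH:3]1.[N:1]#[N:6]`. As drawn, from left to right, this step is a Diels-Alder reaction of a triazine or pyridazine with an alkyne in which dinitrogen leaves in the same kinetic step. From the saddle point the path followed at this level leads down to the aromatic ring and dinitrogen and passes the bicyclic adduct's geometry without stopping at a minimum. What are you looking at on the left? The molecule `CC(=O)[c:9]1nc[cH:7][n:1][n:6]1` is a triazine, a six-membered ring made of three carbon atoms and three nitrogen atoms, and you will find N1 and N6 as neighbours in that ring. Which ring atoms react? C9 carries an acetyl group and is bonded to N6, while C7 carries a hydrogen and is bonded to N1. Count round the ring and you see that C9 and C7 stand opposite each other. And the partner? In `[CH:3]#[C:8]Cc1ccccn1` you have an alkyne with its triple bond between C3 and C8. C3 carries a hydrogen. C8 carries a methylene group, which links it to a pyridine ring at the carbon next to that ring's nitrogen. Which end meets which? The hydrogen-bearing C3 bonds to the acetyl-bearing C9, and the methylene-bearing C8 bonds to C7. What leaves? N1 and N6 depart as dinitrogen, `[N:1]#[N:6]`, with N6-N1 as its triple bond. What is new in `CC(=O)[c:9]1[cH:3][c:8](Cc2ccccn2)[cH:7]cn1`? You now have a new six-membered ring, a pyridine, in which C3-C8 is a ring bond. Both barriers are electronic energies in the gas phase, counted from the separated molecules, on geometries from B3LYP-D3(BJ)/def2-SVP. This step's barrier is 27.0 kcal/mol at B3LYP/def2-SVP and 15.8 kcal/mol at B3LYP-D3(BJ)/def2-SVP: it moves by -11.2 kcal/mol. The class's own record, 296 steps computed alike: a median move of -10.0 kcal/mol, eight of ten from -11.9 kcal/mol to -8.5 kcal/mol: this step lies inside that span. Take what B3LYP/def2-SVP gives for the barrier of a next step computed alike, add the class's median, and the result estimates the B3LYP-D3(BJ)/def2-SVP barrier within an allowance of 1.9 kcal/mol: no fewer than eight of ten counted steps lay within the allowance. By themselves this step's two barriers differ by 11.2 kcal/mol; adding the median gives 17.0 kcal/mol and leaves 1.2 kcal/mol: within the allowance. The 296 steps counted do not include this step.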